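The question is which bonds change between the labelled atoms in the step `CCC/[CH:5]=[CH:3]/[CH2:9][O:4][C:1]#[N:6]>>CCC[C@H:5]([CH:3]=[CH2:9])[N:6]=[C:1]=[O:4]`, and what the barrier of that step comes to. The bond N6-C5 has to be made and the bond O4-C9 has to be broken. As drawn, from left to right, this step is a [3,3]-sigmatropic rearrangement of an allylic cyanate or thiocyanate to an isocyanate or isothiocyanate.

The reactant, `CCC/[CH:5]=[CH:3]/[CH2:9][O:4][C:1]#[N:6]`, is an open chain with no ring. Its C9 is a methylene carbon bearing O4, and O4 carries the cyano group, whose carbon is C1 and whose nitrogen is N6. C9 is also joined to C3, and C3 is joined to C5 by a trans double bond. C3 and C5 each bear one hydrogen, and C5 also bears the propyl chain, which takes no part in the bond changes. The three carbons C9, C3 and C5 make up the allyl unit: O4 stands on one end of it, and C5, the other end, is where N6 binds. Four other bonds between these atoms change their order. C1-O4 rises to a double bond, and C9-C3 rises to a double bond. C3-C5 drops to a single bond. N6-C1, a triple bond in the reactant, is a double bond in the product. At the saddle point the reacting atoms form a ring of six: N6, C5, C3, C9, O4 and C1. The product, `CCC[C@H:5]([CH:3]=[CH2:9])[N:6]=[C:1]=[O:4]`, has an isocyanate group on C5. C5 is now a stereocentre bearing N6, the propyl chain, one hydrogen and a vinyl group made of C3 and C9, with C9 as its terminal methylene.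

Both barriers are electronic energies in the gas phase, counted from the reactant at its lowest located minimum, on geometries from B3LYP-D3(BJ)/def2-SVP. 20.4 kcal/mol at M06-2X/def2-TZVP, 17.8 kcal/mol at ωB97M-V/def2-TZVP: this step's barrier moves by -2.6 kcal/mol between the two. For that change the class's median is -2.2 kcal/mol over 165 steps computed alike; eight of ten lie between -2.8 kcal/mol and -1.1 kcal/mol; this step lies inside that span. Add the class's median to a barrier at M06-2X/def2-TZVP: in eight of ten or more of these steps the sum lay within 1.1 kcal/mol of the barrier at ωB97M-V/def2-TZVP; on a next step of the class allow for as much. On this step itself 20.4 kcal/mol with the median added gives 18.2 kcal/mol, 0.4 kcal/mol from the 17.8 kcal/mol at ωB97M-V/def2-TZVP: within that allowance.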